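Take `CC(C)/[CH:4]=[S+:6]/[O-:7].COC(=O)[CH:1]=[CH2:2]>>COC(=O)[C@@H:1]1[O:7][S:6][C@@H:4](C(C)C)[CH2:2]1`: two bonds have to be made, C4-C2 and O7-C1, and two double bonds, C4-S6 and C2-C1, have to give way. As drawn, from left to right, this step is a 1,3-dipolar cycloaddition of a sulfine (a thiocarbonyl oxide) to an alkene. Who are the partners? On the left stands the sulfine `CC(C)/[CH:4]=[S+:6]/[O-:7]`. Its carbon, C4, carries one hydrogen and an isopropyl group and is double-bonded to S6. S6 carries O7, and as drawn the formal positive charge sits on S6 and the formal negative charge on O7. Beside it stands methyl acrylate, `[CH2:2]=[CH:1]C(=O)OC`. What sits at its two alkene carbons? C1 carries one hydrogen and the methyl ester group, while C2 is a methylene end with two hydrogens. Now pair the ends: which atom goes to which? C4 of the sulfine joins the methylene end C2, and O7 joins C1, the carbon with the ester group. C4-S6 drops to a single bond, and C2-C1 drops to a single bond. S6-O7 is drawn as a single bond on both sides of the arrow. At the saddle point the reacting atoms C1, C2, C4, S6 and O7 form a ring of five atoms, and that transition state is exo, with the ester carbonyl group s-cis to the reacting C2-C1 double bond. What do you have on the right of the arrow? You have `COC(=O)[C@H:1]1[CH2:2][C@H:4](C(C)C)[S:6][O:7]1`, a neutral five-membered oxathiolane ring in which the formal charges are gone. C4 now bears C2 beside its isopropyl group, C1 now bears O7 beside its ester group, and both are stereocentres as drawn. On geometries from B3LYP-D3(BJ)/def2-SVP throughout: electronic energies in the gas phase, with barriers from the separated molecules. From B3LYP-D3(BJ)/def2-SVP to B3LYP-D3(BJ)/def2-TZVP this step's barrier goes from 4.6 kcal/mol to 13.9 kcal/mol: by +9.3 kcal/mol. That move has a median of +9.3 kcal/mol in its class (423 steps computed alike) and runs from +7.8 kcal/mol to +11.0 kcal/mol in eight of ten: this step lies inside that span. What to allow for on a next step of this class computed alike: 1.7 kcal/mol around the barrier at B3LYP-D3(BJ)/def2-SVP with the class's median added, as in eight of ten or more of these steps. On this step itself 4.6 kcal/mol with the median added gives 13.9 kcal/mol, 0.0 kcal/mol from the 13.9 kcal/mol at B3LYP-D3(BJ)/def2-TZVP: within that allowance.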